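`C/[CH:4]=[CH:6]/[CH:9]=[CH:3]/Cl.FC[CH:2]=[O:8]`

I start with what stays put. Both reactions use the same aldehyde, `O=CCF`, and both dienes carry a methyl group on C4. The chloro member is drawn as `C/[CH:4]=[CH:6]/[CH:9]=[CH:3]/Cl.FC[CH:2]=[O:8]>>C[C@@H:4]1[CH:6]=[CH:9][C@H:3](Cl)[O:8][C@H:2]1CF`. The methoxy member starts from the diene `C/C=C/C=C/OC` and ends at `CO[C@@H]1C=C[C@H](C)[C@@H](CF)O1`.

I read the bonds off the drawing. C4-C2 and C3-O8 are the two new bonds. C6-C9 rises to a double bond. C2-O8 drops to a single bond, and C4-C6 and C9-C3 each drop to a single bond too. The product holds a six-membered ring with one oxygen in it.

Now the one change. It is the group on C3: a chlorine in one member, a methoxy group in the other. That group stands directly on a reacting atom. C3 is one end of the new bond C3-O8.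

That leaves me three questions. What happens to the barrier? What happens to the bond at C3? What happens to the other new bond?

I fix the energy scale. The level is ωB97M-V/def2-TZVP//B3LYP-D3(BJ)/def2-SVP in the gas phase, the energies are given in electronic energy and a barrier is counted from the separated molecules, unless something else is named. Now the two barriers. Going from the methoxy member to the chloro member raises the barrier in electronic energy above the separated molecules at ωB97M-V/def2-TZVP//B3LYP-D3(BJ)/def2-SVP in the gas phase by 5.8 kcal/mol, from 19.9 kcal/mol to 25.7 kcal/mol.

On to the transition states. Each is exo, and in each the reacting atoms form a ring of six atoms. The group sits on C3. The bond to ask about next is C3-O8. C3-O8 at the transition state of the chloro member, 2.01 Å, is shorter than that bond at the transition state of the methoxy member, 2.09 Å.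

Then I turn to C4-C2 and to how far the new bonds have come. The bond orders are of Wiberg's kind, in the IAO basis, at B3LYP-D3(BJ)/def2-SVP. The two members are about the same in the C4-C2 distance and the mean share of their change in bond order that the two forming bonds have made, all at the transition state. I look inside the methoxy member alone. C4-C2 is further along than C3-O8 at the transition state of the methoxy member.

How evenly do the two bonds change? The synchronicity at the transition state of the methoxy member, 0.74, is smaller than that at the transition state of the chloro member, 0.83.

Where does each step end? The reaction energy in electronic energy between the separate, relaxed molecules of the two sides at ωB97M-V/def2-TZVP//B3LYP-D3(BJ)/def2-SVP in the gas phase for the chloro member, -33.3 kcal/mol, is lower than that for the methoxy member, -31.9 kcal/mol.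

I check the pair of barriers once again: the barrier in electronic energy above the separated molecules at B3LYP-D3(BJ)/def2-SVP in the gas phase for the methoxy member, 13.7 kcal/mol, is lower than that for the chloro member, 19.3 kcal/mol.

Which way does the C3-O8 distance go with the barrier in this pair?

In this pair the lower barrier in electronic energy above the separated molecules at ωB97M-V/def2-TZVP//B3LYP-D3(BJ)/def2-SVP in the gas phase goes with the longer C3-O8 distance at the transition state.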